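Groups on the reacting atoms in `C/[CH:8]=[CH:6]/[CH2:7][O:5]/[CH:1]=[CH:4]\c1ccc(O)cc1>>C[C@H:8]([CH:6]=[CH2:7])[C@@H:4](c1ccc(O)cc1)[CH:1]=[O:5]`: a methyl group sits on C8 and a para-hydroxyphenyl group sits on C4. O5 is the ether oxygen, bound to the methylene carbon C7 on one side and to C1 on the other. C6 links C7 to C8, and C1 is double-bonded to C4. As drawn, C4-C8 forms and O5-C7 breaks. C1-O5 rises to a double bond and C7-C6 rises to a double bond. C4-C1 drops to a single bond and C6-C8 drops to a single bond.

The step drawn here, read from left to right, is a Claisen-type [3,3]-sigmatropic rearrangement of an allyl vinyl or allyl aryl ether, sulfide or amine.

How high should the climb be from the structures alone? The forecaster reasoned that the methyl group on C8 would slow the step a little. It thought the aryl group on C4 would delocalise the partial radical or charge character developing there at the transition state. It expected the cis placing of the aryl group to cost the reactant something that the move toward the transition state would give back. It thought the hydroxyl group would add slightly to this help. The forecaster concluded that the barrier would be a little below the parent value.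

For the driving force, the forecaster argued that trading a carbon-oxygen single bond and a carbon-carbon double bond for a carbonyl double bond and a new carbon-carbon single bond should be strongly downhill. It reasoned that the aryl group would lose its conjugation with the double bond in the product. It thought the two adjacent stereocentres would also make the product less favourable. The forecaster concluded that the reaction energy would be moderately downhill and tempered by that lost conjugation.

Convention from here on: unless the sentence names something else, read every energy as electronic energy at ωB97M-V/def2-TZVP on geometries from B3LYP-D3(BJ)/def2-SVP in the gas phase and every barrier as measured from the reactant at its lowest located minimum. The calculation gives a 29.9 kcal/mol barrier at ωB97M-V/def2-TZVP//B3LYP-D3(BJ)/def2-SVP in the gas phase, in electronic energy, above the reactant at its lowest located minimum. As to the height of the climb, the blind forecast of 27.5 kcal/mol for the barrier in electronic energy above the reactant at its lowest located minimum at ωB97M-V/def2-TZVP//B3LYP-D3(BJ)/def2-SVP in the gas phase lies 2.4 kcal/mol under the calculated value.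

Next question: how far does this number move with the level? With the saddle point and the minima on both sides kept as optimised at B3LYP-D3(BJ)/def2-SVP, the barrier in electronic energy above the reactant at its lowest located minimum in the gas phase comes to 22.9 kcal/mol at B3LYP-D3(BJ)/def2-SVP, 21.4 kcal/mol at B3LYP-D3(BJ)/6-31G(d), 30.6 kcal/mol at M06-2X/6-31G(d) and 29.9 kcal/mol at ωB97M-V/def2-TZVP. Two shifts go in my notes beside those values. Set against B3LYP-D3(BJ)/def2-SVP, B3LYP-D3(BJ)/6-31G(d)//B3LYP-D3(BJ)/def2-SVP lowers the barrier, counted from the reactant at its lowest located minimum, by 1.5 kcal/mol; both barriers are in electronic energy in the gas phase. Set against B3LYP-D3(BJ)/def2-SVP, M06-2X/6-31G(d)//B3LYP-D3(BJ)/def2-SVP raises the barrier, counted from the reactant at its lowest located minimum, by 7.7 kcal/mol; both barriers are in electronic energy in the gas phase.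

Now the medium. At B3LYP-D3(BJ)/def2-SVP, in electronic energy, a conductor-like polarizable continuum model of toluene in place of the gas phase moves the barrier, counted from the reactant at its lowest located minimum, by 0.2 kcal/mol: the two values count as about the same. Beside that, at B3LYP-D3(BJ)/def2-SVP, in electronic energy, the SMD (solvation model based on density) continuum model of toluene in place of the gas phase moves the barrier, counted from the reactant at its lowest located minimum, by 0.7 kcal/mol: the two values count as about the same. Next, at B3LYP-D3(BJ)/def2-SVP, in electronic energy, a conductor-like polarizable continuum model of acetonitrile in place of the gas phase moves the barrier, counted from the reactant at its lowest located minimum, by 0.4 kcal/mol: the two values count as about the same. And finally, at B3LYP-D3(BJ)/def2-SVP, in electronic energy, the SMD (solvation model based on density) continuum model of acetonitrile in place of the gas phase moves the barrier, counted from the reactant at its lowest located minimum, by 0.5 kcal/mol: the two values count as about the same.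

Where the step leads is the product `C=C[C@@H](C)[C@H](C=O)c1ccc(O)cc1`. The step has a reaction energy of -9.8 kcal/mol at B3LYP-D3(BJ)/def2-SVP in the gas phase, in electronic energy, between the minima at the two ends of the path. The path shows a reaction energy of -12.9 kcal/mol at ωB97M-V/def2-TZVP//B3LYP-D3(BJ)/def2-SVP in the gas phase, in electronic energy, between the minima at the two ends of the path. The reaction shows a reaction energy of -14.2 kcal/mol at ωB97M-V/def2-TZVP//B3LYP-D3(BJ)/def2-SVP in the gas phase, in electronic energy, between the reactant and the product, each at its lowest located minimum. The blind forecast of -17.0 kcal/mol for the reaction energy in electronic energy between the reactant and the product, each at its lowest located minimum at ωB97M-V/def2-TZVP//B3LYP-D3(BJ)/def2-SVP in the gas phase lies 2.8 kcal/mol under the calculated value.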